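`[CH3:4][OH:8].CC(C)(c1ccccn1)[CH:3]=[O:5]>>[CH2:4]=[O:8].CC(C)(c1ccccn1)[CH2:3][OH:5]`

`[CH3:4][OH:8].CC(C)(c1ccccc1F)[CH:3]=[O:5]>>[CH2:4]=[O:8].CC(C)(c1ccccc1F)[CH2:3][OH:5]`

The two reactions shown share their class: either one, taken from left to right as drawn, is an uncatalysed transfer of two hydrogens from an alcohol to a carbonyl group.

A single group separates the two reactions: the 2-pyridyl member carries a 2-pyridyl ring where the 2-fluorophenyl member carries a 2-fluorophenyl ring. In the 2-pyridyl ring, a nitrogen stands next to the ring carbon that bears the side chain; in the 2-fluorophenyl ring, that position is a carbon bearing fluorine. The left-hand side of each reaction holds methanol, which contains C4 and O8, and an aldehyde, whose carbonyl group is C3 and O5. The carbon joined to C3 bears two methyl groups and the ring. The right-hand side holds formaldehyde, built from C4 and O8, and a primary alcohol, which contains C3 and O5. The right-hand side has two bonds that the left-hand side lacks, H4-C3 and H8-O5. Two bonds are gone, H4-C4 and O8-H8. C3-O5 drops to a single bond, and C4-O8 rises to a double bond. On both sides the ring stands on the aldehyde or alcohol molecule, with one carbon between the ring and C3.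

Reactants and products keep the structures optimised at B3LYP-D3(BJ)/def2-SVP, where their harmonic frequencies are computed as well; both reaction energies are defined alike: the difference between the separate, relaxed molecules of the two sides, with the left-hand side subtracted; neither the level nor the medium changes: each number is a reaction energy at B3LYP-D3(BJ)/def2-SVP in the gas phase; a difference of 1.0 kcal/mol or less is too close to call; above that, the lower reaction energy is the more negative or less positive one; zero-point correction means adding, for each molecule, the energy that its harmonic vibrations keep at absolute zero.

In electronic energy the reaction energy of the 2-pyridyl member is 0.4 kcal/mol and that of the 2-fluorophenyl member 3.3 kcal/mol; the difference comes to 2.9 kcal/mol, and the lower value belongs to the 2-pyridyl member.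

In the zero-point-corrected energy, 0.6 kcal/mol is computed as the reaction energy of the 2-pyridyl member, 3.1 kcal/mol as that of the 2-fluorophenyl member: the 2-pyridyl member is lower in reaction energy by 2.5 kcal/mol.

On paper, the 2-fluorophenyl member's reaction forwards and the 2-pyridyl member's backwards add up to an exchange, whose energy is the 2-fluorophenyl member's reaction energy less the 2-pyridyl member's.

The shifts from electronic energy to the zero-point-corrected energy are +0.2 kcal/mol (the 2-pyridyl member) and -0.2 kcal/mol (the 2-fluorophenyl member); with its sign, the difference is +2.9 kcal/mol before and +2.5 kcal/mol after the change, 0.4 kcal/mol apart.

In this class, where 242 pairs of 215 reactions are counted, signs aside, the median is 0.3 kcal/mol for a reaction energy's shift and 0.2 kcal/mol for a difference's change, and 0.4 kcal/mol bounds the change in eight pairs out of ten; ranking is possible in electronic energy for 153 pairs: in the zero-point-corrected energy the ranking comes out the same in 145, opposite in none, too close to call in 8; that count includes this pair.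

Looking ahead to the next pair of this class, the difference in electronic energy serves as the estimate in the zero-point-corrected energy, to within 0.4 kcal/mol eight times out of ten; of the 153 ranked pairs the ranking survives in 145; the 0.2 kcal/mol of a difference compares with 0.3 kcal/mol for a reaction energy on its own: larger, though not double; the counts compare one setting with the other and give no verdict on the harmonic treatment.

In this pair the difference changes by 0.4 kcal/mol, within the rule's 0.4 kcal/mol; the 2-pyridyl member stays the lower member, in electronic energy and in the zero-point-corrected energy.

How often such an estimate holds was counted on some computed cases of the class; for further cases it may hold less often.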